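`FC(F)(F)[C:9](=[CH2:4])[N-:8][N+:7]#[C:6]c1ccccc1`

The bonds to be made and broken are read from the two sides of the reaction as drawn, with C6 and C4 as the atoms to watch: `FC(F)(F)[C:9](=[CH2:4])[N-:8][N+:7]#[C:6]c1ccccc1>>FC(F)(F)[C:9]1=[N:8][N:7]=[C:6](c2ccccc2)[CH2:4]1`.

As drawn, from left to right, this step is a 1,5-electrocyclisation of an N-vinyl nitrile imine.

What is the molecule on the left? It is an open chain, neutral overall, with a negative formal charge on N8 and a positive formal charge on N7. One end of the chain is C4, doubly bonded to C9. The other end is C6, triply bonded to N7.

What is the molecule on the right? The product `FC(F)(F)[C:9]1=[N:8][N:7]=[C:6](c2ccccc2)[CH2:4]1` is a five-membered ring made of C9, N8, N7, C6 and C4, and none of its atoms bears a formal charge.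

Which bond is new? C6-C4 forms, and this new bond joins the two ends of the chain.

Which bonds are gone? No pair of atoms bonded on the left comes apart on the right. What disappears is a part of the multiple bonding. C9-C4 drops to a single bond. C6-N7, triple on the left, is a double bond on the right. N8-C9, single on the left, rises to a double bond.

What sits at the reacting atoms? C6 carries a phenyl ring, and C9, the neighbour of C4, carries a trifluoromethyl group. C4 itself is a methylene carbon with two hydrogens.

Throughout this class one molecule becomes another; geometries, harmonic frequencies and energies are all computed at B3LYP-D3(BJ)/def2-SVP in the gas phase; a reaction energy here is the product side's energy less the reactant side's, taken between the reactant and the product, each at its lowest located minimum; free energies are for ideal gases at 298.15 K, each species at 1 atm.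

This step's reaction energy: -36.4 kcal/mol in electronic energy, -33.4 kcal/mol in free energy; the correction is +3.0 kcal/mol.

The correction splits into +0.7 kcal/mol from zero-point energy and thermal enthalpy and +2.3 kcal/mol from the entropy term.

For the 14,077 computed steps of whatever class in which one molecule becomes another, the largest with 26 non-hydrogen atoms, the correction has a median of 0.0 kcal/mol, and four in five lie between -1.7 kcal/mol and +2.8 kcal/mol; a step of an unknown class can go by its electronic reaction energy alone, give or take 2.8 kcal/mol.

In this one class 133 steps are counted: median correction +3.5 kcal/mol, four fifths of them between +2.4 kcal/mol and +4.0 kcal/mol; this step lies inside that range.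

With the class known, add 3.5 kcal/mol to a further step's electronic reaction energy to get the one in free energy, with a margin of 1.1 kcal/mol (how far that range reaches from its median); neither margin says how accurate a reaction energy is at this level: each measures the spread of the correction.

This step by the coarser rule: -36.4 kcal/mol unchanged, against -33.4 kcal/mol from the calculation, a gap of 3.0 kcal/mol, outside that rule's margin of 2.8 kcal/mol.

With the class's median instead, -36.4 kcal/mol plus 3.5 kcal/mol makes -32.9 kcal/mol, 0.5 kcal/mol away from the computed -33.4 kcal/mol, inside the class's margin of 1.1 kcal/mol; the nearer estimate is the class's. This step's electronic reaction energy is better taken from ωB97M-V/def2-TZVP, which on the same geometries gives -48.3 kcal/mol.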